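The forecaster saw the drawn structures, the list of bonds that change, the level and the medium, and it saw no number of the calculation. The reaction as drawn is `C[C:7](=[CH2:8])/[CH:1]=[CH:2]\N>>C[C:7]1=[CH:1][CH:2](N)[CH2:8]1`. On the left stands an open chain of four carbons in the order C8, C7, C1, C2, with one double bond between C7 and C8 and another between C1 and C2. C7 carries the methyl group, C2 carries the amino group, and C8 is a bare methylene end. On the right the two ends of the chain are joined: C2-C8 forms and closes a four-membered ring of C7, C1, C2 and C8. C7-C1 rises to a double bond, while C7-C8 and C1-C2 each drop to a single bond. The methyl and amino groups stay on the carbons that held them.

The forecaster judged this a four-electron ring closure of a diene. The forecaster reasoned that closing the diene would trade two conjugated double bonds for one double bond and one new single bond in a small ring, and that the ring would end up well above the open chain. The forecaster thought that the amino group on C2 would lose its conjugation with the diene on closing. It reasoned that the nitrogen lone pair would also interact with the developing bond at the twisting end and soften the barrier somewhat. The methyl group on C7 was thought to change little. On balance the forecaster expected a barrier somewhat under that of the unsubstituted diene. For the look of the saddle point the forecaster reasoned that an uphill closure would already carry much of the cost of the ring at that stage. The transition state should therefore look like the ring and come late. The forecaster pictured C2 and C8 already pulled in close by then.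

Now to the calculation, beginning with the energy of the step. Barriers are counted from the minimum at the reactant end of the path; unless something else is named they are given in electronic energy, in the gas phase, at ωB97M-V/def2-TZVP//B3LYP-D3(BJ)/def2-SVP. Across the whole step the calculation has an 11.8 kcal/mol reaction energy in electronic energy between the minima at the two ends of the path at ωB97M-V/def2-TZVP//B3LYP-D3(BJ)/def2-SVP in the gas phase. The barrier in electronic energy above the minimum at the reactant end of the path in the gas phase, always with the saddle point and the minima on both sides as optimised at B3LYP-D3(BJ)/def2-SVP, comes to 56.7 kcal/mol at B3LYP-D3(BJ)/def2-SVP, 58.2 kcal/mol at M06-2X/def2-TZVP and 56.7 kcal/mol at ωB97M-V/def2-TZVP. On the height of the climb, the blind forecast of 41.0 kcal/mol for the barrier in electronic energy above the minimum at the reactant end of the path at ωB97M-V/def2-TZVP//B3LYP-D3(BJ)/def2-SVP in the gas phase lies 15.7 kcal/mol under the calculated value.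

The structure at the top of the climb has a single imaginary frequency of 685i cm-1, and along the path the bonds change in one stage. Two distances mark the new ring bond: C2-C8 at 1.57 Å at the product end of the path and C2-C8 at 2.20 Å at the transition state. The forecast of 2.15 Å for C2-C8 is 0.05 Å shorter than the calculated value and counts as a hit.

Next come the electrons. Charges are IAO charges and bond orders are Wiberg bond orders in the IAO basis, at B3LYP-D3(BJ)/def2-SVP. On the methylene end the calculation has C8 with a charge of -0.35 e at the reactant end of the path and C8 with a charge of -0.32 e at the transition state. The carbon with the amino group has C2 with a charge of -0.01 e at the reactant end of the path and C2 with a charge of 0.02 e at the transition state. Among the bonds of the new ring, the computed structure has C2-C8 with a bond order of 0.56 and C7-C8 with a bond order of 1.32. The remaining pair stands at C7-C1 with a bond order of 1.57 and C1-C2 with a bond order of 1.28. C2-C8 stands at 54% of its change in bond order. As for the look of the saddle point, the blind forecast that the transition state would be late does not hold: this is a central transition state.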